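Take the drawings first, and trust nothing else yet. Both reactions start from the dipole `C=[NH+][CH2-]`. The partners are `C[C:1](C)=[CH:8]OC(C)C` and `C[C:1](C)=[CH:8]C1OCCO1`, and in each the alkene end at C1 carries two methyl groups. As drawn, the reactions are `[CH2:2]=[NH+:9][CH2-:4].CC(C)O[CH:8]=[C:1](C)C>>CC(C)O[C@@H:8]1[CH2:4][NH:9][CH2:2][C:1]1(C)C` and `[CH2:2]=[NH+:9][CH2-:4].C[C:1](C)=[CH:8]C1OCCO1>>C[C:1]1(C)[CH2:2][NH:9][CH2:4][C@@H:8]1C1OCCO1`. Two bonds form, C2-C1 and C4-C8, and a ring of five atoms closes. The one change sits on C8, an atom that gains a bond: in one partner an isopropoxy oxygen is attached directly to C8, and in the other a 1,3-dioxolan-2-yl group is attached through its ring carbon, which bears two oxygens.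

What should such a change do to the barrier? The forecaster reasoned that the dipole would react most easily with an alkene that was electron-poor or at least not strongly electron-rich. The forecaster judged that the two methyl groups on C1 would already push the alkene toward the unfavourable side. In the isopropoxy case the oxygen lone pair on C8 should conjugate with the double bond, and that should raise the alkene's empty orbital and worsen the match with the filled orbital of the dipole. The 1,3-dioxolan-2-yl group should instead pull electron density away through its attached carbon, and that should bring the empty orbital down and improve the match. The forecaster concluded that the 1,3-dioxolan-2-yl member would have the lower barrier by a clear margin.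

The level is ωB97M-V/def2-TZVP//B3LYP-D3(BJ)/def2-SVP in the gas phase, the energies are given in electronic energy and a barrier is counted from the separated molecules, unless something else is named. On the direction of the effect, the blind forecast that the 1,3-dioxolan-2-yl member would have the lower barrier holds: the barrier in electronic energy above the separated molecules at ωB97M-V/def2-TZVP//B3LYP-D3(BJ)/def2-SVP in the gas phase for the 1,3-dioxolan-2-yl member, 0.6 kcal/mol, is lower than that for the isopropoxy member, 4.0 kcal/mol. The blind forecast of 3.0 kcal/mol for the gap by which the 1,3-dioxolan-2-yl member would lie below the other, both barriers taken in electronic energy above the separated molecules at ωB97M-V/def2-TZVP//B3LYP-D3(BJ)/def2-SVP in the gas phase, came out 0.4 kcal/mol too small, which counts as a hit. In the calculation, the barrier in electronic energy above the separated molecules at ωB97M-V/def2-TZVP//B3LYP-D3(BJ)/def2-SVP in the gas phase of the 1,3-dioxolan-2-yl member lies 3.4 kcal/mol below that of the isopropoxy member.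

A barrier alone says nothing about the structure at the top, and that has to be examined next. The bond orders are of Wiberg's kind, in the IAO basis, at B3LYP-D3(BJ)/def2-SVP. Where on the path does the saddle point lie? The transition state is early in both members. The group sits on C8. The next bond to ask about is C4-C8. The two members are about the same in the C4-C8 distance, the mean share of their change in bond order that the two forming bonds have made and the synchronicity, all at the transition state. What about the two forming bonds within each member? At the transition state of the isopropoxy member, C2-C1 and C4-C8 are about equally far along, and at the transition state of the 1,3-dioxolan-2-yl member, C2-C1 and C4-C8 are about equally far along. The optimised structures have C2-C1 at 2.36 Å and C4-C8 at 2.53 Å at the transition state of the isopropoxy member, and C2-C1 at 2.43 Å and C4-C8 at 2.56 Å at the transition state of the 1,3-dioxolan-2-yl member. Now the bond at the end bearing the two methyl groups. C2-C1 at the transition state of the 1,3-dioxolan-2-yl member, 2.43 Å, is longer than that bond at the transition state of the isopropoxy member, 2.36 Å.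

Where does the step end? The reaction energy in electronic energy between the separate, relaxed molecules of the two sides at ωB97M-V/def2-TZVP//B3LYP-D3(BJ)/def2-SVP in the gas phase for the isopropoxy member, -69.1 kcal/mol, is higher than that for the 1,3-dioxolan-2-yl member, -73.3 kcal/mol.

Does the C2-C1 distance at the transition state go along with the barrier here?

In this pair the lower barrier in electronic energy above the separated molecules at ωB97M-V/def2-TZVP//B3LYP-D3(BJ)/def2-SVP in the gas phase goes with the longer C2-C1 distance at the transition state.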